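Student: How high is the barrier when an aminal hands a hydrogen and an amino group across to a diazene, and what does the transition state look like?

Tutor: Let us begin with somebody who saw only the drawn structures and had to guess. The forecaster pictured a group transfer through a ring of six reacting atoms. The forecaster reasoned that moving an amino group between two heavy atoms would be harder than moving a hydrogen. It reasoned that the nitrogen-nitrogen single bond to be made would be weak beside the carbon-nitrogen single bond to be given up, so the step should cost energy. From that the forecaster inferred that the transition state would be late. The hydrogen was expected to sit close to its new nitrogen, with that bond only slightly stretched. The carbon-nitrogen bond to the leaving amino group was expected to be mostly broken already. The forecaster argued that the cyclic arrangement and the unfavourable energy balance should make the climb a large one.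

Now to the molecules themselves. To fix names, partner A is `C[CH:9]([NH2:5])[NH2:3]`, which bears H3, N3, N5 and C9, and partner B is `[H]/[N:4]=[N:6]\C`, which bears N4 and N6. Reading the drawn structures, four bonds are made or lost. N4-H3 forms and N6-N5 forms. H3-N3 breaks and N5-C9 breaks. C9-N3 rises to a double bond, which leaves the imine `[H]/[N:3]=[CH:9]\C`. N6-N4 drops to a single bond, which leaves `C[N:6]([NH2:4])[NH2:5]`. The reacting atoms H3, N3, C9, N5, N6 and N4 close the ring of six.

What does the calculation find for the geometry? According to it, the path runs in one stage. The saddle point shows 1.19 Å for N4-H3 and 1.75 Å for N6-N5 and 1.42 Å for H3-N3 and 1.71 Å for N5-C9 at the transition state. For reference, the calculation gives N5-C9 at 1.49 Å at the reactant end of the path and N4-H3 at 1.03 Å at the product end of the path.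

How far has each bond come? A word on terms: by bond order is meant the Wiberg bond order in the IAO basis, by charge the IAO charge, at B3LYP-D3(BJ)/def2-SVP. By that count, N4-H3, N6-N5 and H3-N3 are about equally far along at the transition state. The calculation gives the detail that N4-H3 stands at 62% of its change in bond order at the transition state, while N5-C9 stands at 33% of its change in bond order. Over the whole set, the four forming and breaking bonds have made 56% of their change in bond order on average.

Then the energies, which need a convention: unless something else is named, an energy here is an electronic energy at M06-2X/def2-TZVP on geometries from B3LYP-D3(BJ)/def2-SVP in the gas phase, and a barrier is counted from the complex of the two partners. The calculation gives a barrier of 61.6 kcal/mol in electronic energy above the complex of the two partners at M06-2X/def2-TZVP//B3LYP-D3(BJ)/def2-SVP in the gas phase. For the step as a whole it gives a reaction energy of 16.9 kcal/mol in electronic energy between the minima at the two ends of the path at M06-2X/def2-TZVP//B3LYP-D3(BJ)/def2-SVP in the gas phase.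

With these numbers in hand, each guess can be taken in turn. On the look of the saddle point, the blind forecast that the transition state would be late does not hold: the transition state is central. On the hydrogen and its new nitrogen, the blind forecast of 1.18 Å for N4-H3 at the transition state came out 0.01 Å too short, which counts as a hit. On the departing amino group, the forecast of 1.98 Å for N5-C9 came out 0.27 Å too long. On the height of the climb, the blind forecast of 42.0 kcal/mol for the barrier in electronic energy above the complex of the two partners at M06-2X/def2-TZVP//B3LYP-D3(BJ)/def2-SVP in the gas phase came out 19.6 kcal/mol too low.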